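`C[C:6]#[N+:1][N-:2]/[C:5](C)=[N:3]/c1cccc(F)c1`

A methyl group sits on C6, a second methyl group sits on C5, and a fluorophenyl ring sits on N3 in `C[C:6]#[N+:1][N-:2]/[C:5](C)=[N:3]/c1cccc(F)c1>>C[c:6]1[n:1][n:2][c:5](C)[n:3]1-c1cccc(F)c1`. N1 carries the formal positive charge and N2 the formal negative charge. The chain runs C6, N1, N2, C5, N3, and its two ends are the atoms that meet. N3 becomes joined to C6, so a five-membered ring closes.

As drawn, from left to right, this step is a ring closure of an N-imidoyl nitrile imine to a 4H-1,2,4-triazole.

Which bonds change as drawn? C6-N3 forms. C6-N1 drops from a triple to a double bond, N2-C5 rises to a double bond, and C5-N3 drops to a single bond.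

Where do the structures for the energies come from? The saddle point and the minima on both sides were optimised at B3LYP-D3(BJ)/def2-SVP. Every other level here is a single point on those geometries.

What is the height of the barrier at that level of optimisation, and what is the reaction energy? What follows is electronic energy at B3LYP-D3(BJ)/def2-SVP in the gas phase wherever nothing else is named, with each barrier counted from the reactant at its lowest located minimum. The closure of the ring has a barrier of 5.2 kcal/mol in electronic energy above the reactant at its lowest located minimum at B3LYP-D3(BJ)/def2-SVP in the gas phase. The step as a whole comes with a reaction energy of -50.5 kcal/mol in electronic energy between the separate, relaxed molecules of the two sides at B3LYP-D3(BJ)/def2-SVP in the gas phase.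

What does a change of basis set give, with the functional kept, at B3LYP-D3(BJ)/def2-TZVP? The closure now has a barrier of 5.0 kcal/mol in electronic energy above the reactant at its lowest located minimum at B3LYP-D3(BJ)/def2-TZVP//B3LYP-D3(BJ)/def2-SVP in the gas phase. For the whole step the calculation finds a reaction energy of -49.3 kcal/mol in electronic energy between the separate, relaxed molecules of the two sides at B3LYP-D3(BJ)/def2-TZVP//B3LYP-D3(BJ)/def2-SVP in the gas phase. Set against B3LYP-D3(BJ)/def2-SVP, B3LYP-D3(BJ)/def2-TZVP//B3LYP-D3(BJ)/def2-SVP moves the barrier, counted from the reactant at its lowest located minimum, by 0.2 kcal/mol, which counts as about the same, both in electronic energy in the gas phase.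

What does another functional give, starting with M06-2X/6-31G(d)? Here the ring closure has a barrier of 5.7 kcal/mol in electronic energy above the reactant at its lowest located minimum at M06-2X/6-31G(d)//B3LYP-D3(BJ)/def2-SVP in the gas phase. The two sides of the step stand at a reaction energy of -57.3 kcal/mol in electronic energy between the separate, relaxed molecules of the two sides at M06-2X/6-31G(d)//B3LYP-D3(BJ)/def2-SVP in the gas phase. Set against B3LYP-D3(BJ)/def2-SVP, M06-2X/6-31G(d)//B3LYP-D3(BJ)/def2-SVP moves the barrier, counted from the reactant at its lowest located minimum, by 0.5 kcal/mol, which counts as about the same, both in electronic energy in the gas phase.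

And what of the remaining level, M06-2X/def2-TZVP, which pairs that functional with the basis set of the second level? The ring closure comes with a barrier of 6.3 kcal/mol in electronic energy above the reactant at its lowest located minimum at M06-2X/def2-TZVP//B3LYP-D3(BJ)/def2-SVP in the gas phase. The whole step has a reaction energy of -53.4 kcal/mol in electronic energy between the separate, relaxed molecules of the two sides at M06-2X/def2-TZVP//B3LYP-D3(BJ)/def2-SVP in the gas phase. Set against B3LYP-D3(BJ)/def2-SVP, M06-2X/def2-TZVP//B3LYP-D3(BJ)/def2-SVP raises the barrier, counted from the reactant at its lowest located minimum, by 1.1 kcal/mol, both in electronic energy in the gas phase.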